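Start with the drawn structures: `N#Cc1cccc([C:7](/[CH:1]=[CH:2]\[CH:4]=[CH2:10])=[CH:8]/[CH:9]=[CH2:6])c1>>N#Cc1cccc([C:7]2=[CH:1]/[CH:2]=[CH:4]\[CH2:10][CH2:6]/[CH:9]=[CH:8]\2)c1`. What sits on the reacting atoms? C10 and C6 are the two methylene ends of the chain, and each carries only its hydrogens. The chain's one substituent stands on C7: a benzene ring bearing a cyano group. Between C7 and C6 you count C8 and C9; between C7 and C10 you count C1, C2 and C4.

Now go through the bonds. The new bond is C10-C6. The product's ring holds eight carbons. Along the chain, C10-C4, C2-C1, C7-C8 and C9-C6 each drop to a single bond, and C4-C2, C1-C7 and C8-C9 each rise to a double bond. That leaves you with open questions. How long is the new bond at the transition state, and how far has it come? What has the chain done by then?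

As drawn, from left to right, this step is an 8 pi electrocyclic ring closure of an octatetraene. The overall barrier would be counted from the lowest conformer of the tetraene; the reactant end of the computed path is a coiled form of the chain that lies above that conformer, so a height counted from that end is smaller and is not the overall barrier of the reaction.

Take the new bond. The optimised structure has C10-C6 measuring 2.35 Å at the transition state, set against C10-C6 measuring 1.53 Å at the product end of the path. How far along is that? By bond order is meant the Wiberg bond order in the IAO basis, by charge the IAO charge, at B3LYP-D3(BJ)/def2-SVP. The forming bond shows a C10-C6 bond order of 0.29 at the transition state, and C10-C6 has covered 28% of the way to its product bond order. The transition state is early.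

And the chain? At the two methylene ends you find a C10-C4 bond order of 1.56 at the transition state and a C9-C6 bond order of 1.55. One bond inward on each side, the calculation has a C4-C2 bond order of 1.33 and a C8-C9 bond order of 1.34.

How high is the barrier? The level is ωB97M-V/def2-TZVP//B3LYP-D3(BJ)/def2-SVP in the gas phase, the energies are given in electronic energy and a barrier is counted from the minimum at the reactant end of the path, unless something else is named. The climb comes out as a barrier of 7.9 kcal/mol at ωB97M-V/def2-TZVP//B3LYP-D3(BJ)/def2-SVP in the gas phase, in electronic energy, above the minimum at the reactant end of the path. And where does the step end? It comes with a reaction energy of -25.1 kcal/mol at ωB97M-V/def2-TZVP//B3LYP-D3(BJ)/def2-SVP in the gas phase, in electronic energy, between the minima at the two ends of the path.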